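I take the drawing as it stands: `C[N:3](C)Cc1cc(F)cc(F)c1.[CH3:7][F:2]>>C[N+:3](C)(Cc1cc(F)cc(F)c1)[CH3:7].[F-:2]`. N3 carries two methyl groups and a methylene link to a ring with two fluorine atoms. C7 carries three hydrogens and F2. Nothing else sits on either reacting atom. On the right, N3 has four carbon substituents and a formal positive charge. F2 stands alone with a formal negative charge. So N3-C7 forms and C7-F2 breaks. A neutral pair goes in, and a pair of opposite charges comes out.

As drawn, from left to right, this step is a Menshutkin reaction (an amine with an alkyl halide).

Between the two ends lies a saddle point, and I commit to my questions now. How high is it? Counted from where? What happens to the number when the method changes? What happens when the medium changes? "The barrier" is one phrase, and I want each of its numbers kept apart.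

I need a convention before I quote anything. What follows is electronic energy at ωB97M-V/def2-TZVP on geometries from B3LYP-D3(BJ)/ma-def2-SVP (with p functions on hydrogen) in a conductor-like polarizable continuum model of acetonitrile wherever nothing else is named, with each barrier counted from the separated molecules; the geometries were optimised in that medium too. On that footing the step has a barrier of 21.5 kcal/mol in electronic energy above the separated molecules at ωB97M-V/def2-TZVP//B3LYP-D3(BJ)/ma-def2-SVP (with p functions on hydrogen) in a conductor-like polarizable continuum model of acetonitrile.

That number starts from two molecules apart. I ask what other start exists. The two partners can form a complex, and that minimum at the reactant end of the path is a zero of its own. I move the zero there. The same saddle point carries a barrier of 22.4 kcal/mol in electronic energy above the complex of the two partners at ωB97M-V/def2-TZVP//B3LYP-D3(BJ)/ma-def2-SVP (with p functions on hydrogen) in a conductor-like polarizable continuum model of acetonitrile.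

How far apart do the two zeros lie where the geometries were made? Counted from the complex of the two partners the barrier in electronic energy at B3LYP-D3(BJ)/ma-def2-SVP (with p functions on hydrogen) in a conductor-like polarizable continuum model of acetonitrile is 2.4 kcal/mol higher than counted from the separated molecules. One caution: in a basis of this size each partner borrows the other's basis functions once the two are close, which lowers the complex and the transition state by a few kcal/mol against the separated molecules (basis-set superposition).

I note that and close the matter of the zero. Now I leave the geometries alone and change only the method. The barrier in electronic energy above the separated molecules in a conductor-like polarizable continuum model of acetonitrile, always with the saddle point and the minima on both sides as optimised at B3LYP-D3(BJ)/ma-def2-SVP (with p functions on hydrogen), comes to 14.8 kcal/mol at B3LYP-D3(BJ)/ma-def2-SVP (with p functions on hydrogen), 17.7 kcal/mol at B3LYP-D3(BJ)/def2-TZVP, 22.8 kcal/mol at M06-2X/def2-TZVP, 21.3 kcal/mol at ωB97X-D/def2-TZVP and 21.5 kcal/mol at ωB97M-V/def2-TZVP.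

I keep those numbers side by side and pass no judgement on them. One thing remains on my list: the medium around the molecules. I take three media in turn. I begin with one: going from the gas phase to a conductor-like polarizable continuum model of dichloromethane at B3LYP-D3(BJ)/ma-def2-SVP (with p functions on hydrogen), both on the geometries optimised in a conductor-like polarizable continuum model of acetonitrile, in electronic energy, lowers the barrier, counted from the separated molecules, by 13.3 kcal/mol. Next comes the medium of the geometries: going from the gas phase to a conductor-like polarizable continuum model of acetonitrile at B3LYP-D3(BJ)/ma-def2-SVP (with p functions on hydrogen), both on the geometries optimised in a conductor-like polarizable continuum model of acetonitrile, in electronic energy, lowers the barrier, counted from the separated molecules, by 14.9 kcal/mol. The third closes the list: going from the gas phase to a conductor-like polarizable continuum model of water at B3LYP-D3(BJ)/ma-def2-SVP (with p functions on hydrogen), both on the geometries optimised in a conductor-like polarizable continuum model of acetonitrile, in electronic energy, lowers the barrier, counted from the separated molecules, by 15.2 kcal/mol.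

Where does the step lead? The path shows a reaction energy of -7.8 kcal/mol in electronic energy between the minima at the two ends of the path at B3LYP-D3(BJ)/ma-def2-SVP (with p functions on hydrogen) in a conductor-like polarizable continuum model of acetonitrile. The step has a reaction energy of 2.0 kcal/mol in electronic energy between the minima at the two ends of the path at ωB97M-V/def2-TZVP//B3LYP-D3(BJ)/ma-def2-SVP (with p functions on hydrogen) in a conductor-like polarizable continuum model of acetonitrile. The def2-TZVP basis has no diffuse functions, and so puts the fluoride ion too high in energy. B3LYP-D3(BJ)/ma-def2-SVP has them, and is the better guide here: it gives this step an electronic reaction energy of -7.8 kcal/mol between the two ends of the path, which is downhill, not uphill.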